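`CS/[C:6](=[CH:4]/C)[O:7][B:2](C)C.C[CH:3]=[O:8]`

The bonds at issue are C4-C3 and B2-O8, to be made, and O7-B2, to be broken, in the step `CS/[C:6](=[CH:4]/C)[O:7][B:2](C)C.C[CH:3]=[O:8]>>CS[C:6]([C@@H:4](C)[C@H:3](C)[O:8][B:2](C)C)=[O:7]`. As drawn, from left to right, this step is an aldol addition of a boron enolate to an aldehyde over a ring of six in which boron passes from the enolate's oxygen to the aldehyde's. The boron enolate on the left has a double bond between C4 and C6, and the geometry of that double bond is defined in the drawing. C4 carries a methyl group and one hydrogen. C6 carries a methylthio group, bonded through sulfur, and the oxygen O7. O7 is bonded to B2, which bears two methyl groups. Its partner is acetaldehyde, in which C3 carries a methyl group and one hydrogen and is doubly bonded to O8. The product side holds a single molecule, a thioester. In it, C4-C6 drops to a single bond, C6-O7 rises to a double bond, and O8-C3 drops to a single bond. The backbone of this molecule runs from C6 through C4 and C3 to O8, and O8 bears the dimethylboryl group. C4 and C3 are neighbouring stereocentres, each with a methyl group and one hydrogen, and the configuration of each is defined in the drawing. Each reaction energy is taken between the separate, relaxed molecules of the two sides; only the level of the energy changes: the geometries are those of B3LYP-D3(BJ)/def2-SVP; the comparison is of electronic energies in the gas phase. This step's reaction energy is -39.4 kcal/mol at B3LYP-D3(BJ)/def2-SVP and -33.8 kcal/mol at B3LYP-D3(BJ)/def2-TZVP; the shift is +5.6 kcal/mol. In this class, with 54 steps counted, the shift has its median at +4.9 kcal/mol; +3.9 kcal/mol to +5.6 kcal/mol holds eight of ten; this step is among those counted and lies at the upper end of that span. For a further step in this class, the reaction energy at B3LYP-D3(BJ)/def2-TZVP is estimated as the one at B3LYP-D3(BJ)/def2-SVP plus 4.9 kcal/mol, allowing 1.0 kcal/mol, that span's farthest reach from its median; the margin is on the shift between the two levels alone, not on how accurate either level is. On this step: -39.4 kcal/mol plus 4.9 kcal/mol gives -34.5 kcal/mol; at B3LYP-D3(BJ)/def2-TZVP the calculation gives -33.8 kcal/mol; the difference, 0.7 kcal/mol, is inside the margin.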